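Question: for the step `C[C:4](=O)[NH:7][CH:9](N)N>>N[C:9](N)=[NH:7].C[CH:4]=O`, how high is the barrier at each of the levels applied to its saddle point, and by how much does each differ from the level of the geometry?

Answer. Start with the structure `C[C:4](=O)[NH:7][CH:9](N)N`. C4 is a carbonyl carbon that carries a methyl group, the carbonyl oxygen and the nitrogen N7. N7 bears one hydrogen and links C4 to C9. C9 carries two amino groups and the hydrogen H9. The products are `[NH:7]=[C:9](N)N` and `C[CH:4]=O`. In the aldehyde, the former H9 sits on C4, so the bond C4-H9 forms and the bond C9-H9 breaks. The link N7-C4 breaks, which separates the two fragments. The bond C9-N7 rises to a double bond. All four reacting atoms, C4, N7, C9 and H9, are neighbours in a chain, and at the saddle point they form a ring of four atoms, with H9 passing from C9 to C4.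

How much energy does such a transfer cost, and what does the number depend on? A convention comes before any energy: barriers are counted from the minimum at the reactant end of the path; unless something else is named they are given in electronic energy, in the gas phase, at B3LYP-D3(BJ)/def2-SVP. The saddle point and the minima on both sides were optimised at that level, and every other level is a single point on those geometries.

For the level of the geometry itself, the calculation finds a 53.4 kcal/mol barrier in electronic energy above the minimum at the reactant end of the path at B3LYP-D3(BJ)/def2-SVP in the gas phase. The products lie at a reaction energy in electronic energy between the minima at the two ends of the path at B3LYP-D3(BJ)/def2-SVP in the gas phase that comes to 9.8 kcal/mol.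

What happens with the same basis set when the dispersion term is left away? Then the step has a 53.7 kcal/mol barrier in electronic energy above the minimum at the reactant end of the path at B3LYP/def2-SVP//B3LYP-D3(BJ)/def2-SVP in the gas phase. As for the shift, in electronic energy in the gas phase, the change from B3LYP-D3(BJ)/def2-SVP to B3LYP/def2-SVP//B3LYP-D3(BJ)/def2-SVP moves the barrier, counted from the minimum at the reactant end of the path, by 0.4 kcal/mol, which counts as about the same. The two ends of the path are separated by a reaction energy in electronic energy between the minima at the two ends of the path at B3LYP/def2-SVP//B3LYP-D3(BJ)/def2-SVP in the gas phase that comes to 9.2 kcal/mol.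

Next come the two levels with the other basis set. One of them yields a 57.7 kcal/mol barrier in electronic energy above the minimum at the reactant end of the path at M06-2X/def2-TZVP//B3LYP-D3(BJ)/def2-SVP in the gas phase. Against the level of the geometry, in electronic energy in the gas phase, the change from B3LYP-D3(BJ)/def2-SVP to M06-2X/def2-TZVP//B3LYP-D3(BJ)/def2-SVP raises the barrier, counted from the minimum at the reactant end of the path, by 4.4 kcal/mol. Its single points also give a reaction energy in electronic energy between the minima at the two ends of the path at M06-2X/def2-TZVP//B3LYP-D3(BJ)/def2-SVP in the gas phase that comes to 10.6 kcal/mol.

The remaining level assigns the step a 56.9 kcal/mol barrier in electronic energy above the minimum at the reactant end of the path at ωB97M-V/def2-TZVP//B3LYP-D3(BJ)/def2-SVP in the gas phase. Alongside it stands a reaction energy in electronic energy between the minima at the two ends of the path at ωB97M-V/def2-TZVP//B3LYP-D3(BJ)/def2-SVP in the gas phase that comes to 10.7 kcal/mol. For the shift, in electronic energy in the gas phase, the change from B3LYP-D3(BJ)/def2-SVP to ωB97M-V/def2-TZVP//B3LYP-D3(BJ)/def2-SVP raises the barrier, counted from the minimum at the reactant end of the path, by 3.5 kcal/mol.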